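How high is the barrier of this step, and which bonds have to be made and broken?

Here is the step as drawn: `COC(=O)C[C:4]#[C:5][CH2:2][O:3][S@:9](C)=O>>COC(=O)C[C:4](=[C:5]=[CH2:2])[S@@:9](C)(=O)=[O:3]`.

The step drawn here, read from left to right, is a [2,3] rearrangement of a propargyl sulfinate to an allenyl sulfone.

C4-S9 forms, joining an alkyne carbon to the sulfur, and C2-O3 breaks, parting a methylene carbon from the oxygen on sulfur. In the reactant, C4 and C5 are the two carbons of the triple bond. C4 carries a second methylene group, and that methylene bears the methyl ester group. C5 carries C2, the methylene that holds O3. O3 is the single-bonded link to S9, and S9 also bears a methyl group and a second oxygen, drawn with a double bond. The only carbon on S9 in the reactant is that of its methyl group. At the saddle point the reacting atoms C4, C5, C2, O3 and S9 form a ring of five atoms. In the product, C4-C5 drops to a double bond and C5-C2 rises to a double bond, giving an allene of C4, C5 and C2 that ends in a methylene at C2. C4 holds S9 and the methylene of the ester arm. O3-S9 rises to a double bond, and S9 now bears C4, its methyl group and two double-bonded oxygens.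

Measured from the reactant at its lowest located minimum, the two barriers share one level, B3LYP-D3(BJ)/def2-SVP, which also gave geometries and harmonic frequencies; the gas counts as ideal, 1 atm, 298.15 K; in this class one molecule passes through the saddle point. From electronic to Gibbs free energy a barrier adds three changes: zero-point energy, thermal enthalpy, and entropy times minus the temperature. This step's barrier: 33.1 kcal/mol in electronic energy, 35.1 kcal/mol in free energy; the correction is +2.0 kcal/mol. Four in five of 30 counted steps of the class show a correction from 0.0 kcal/mol to +2.3 kcal/mol, median +1.6 kcal/mol; this step's correction lies inside that range. Adding 1.6 kcal/mol to the electronic barrier of each of these steps gave the one in free energy to within 1.6 kcal/mol in at least four cases in five: the margin to keep. This step's own sum, 34.7 kcal/mol, misses the computed 35.1 kcal/mol by 0.4 kcal/mol: inside the margin. The def2-SVP basis is too small for the bonds of oxidised sulfur. B3LYP-D3(BJ)/def2-SVP puts this step's electronic barrier too high: on the same geometries ωB97M-V/def2-TZVP gives 27.3 kcal/mol.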